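The problem as set: the enol amide `C/C=C(\O)NC=O` closes onto itself in one step, `C/[CH:2]=[C:4](\O)N[CH:5]=[O:6]>>C[CH:2]1[O:6][CH:5]2N[C:4]21O`. How high is the barrier of this step, and what is its reaction energy? As to the convention, energies are given in electronic energy at ωB97M-V/def2-TZVP//B3LYP-D3(BJ)/def2-SVP in the gas phase, unless something else is named, and a barrier is counted from the minimum at the reactant end of the path.

What has to be known before any energy? The bonds. C4-C5 forms and C2-O6 forms. The nitrogen already links C4 and C5, so the product carries a three-membered ring sharing an edge with a four-membered ring. C4-C2 drops to a single bond, and C5-O6 drops to a single bond. At the saddle point the reacting atoms make a ring of four atoms.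

What would one make of this from the structures alone? The forecaster reasoned that a thermal four-centre closure gets no help from orbital symmetry. It reasoned that the hydroxyl group pushes density toward C2, and that the new bonds would therefore join nucleophile to nucleophile and electrophile to electrophile. The forecaster concluded that no charge-separated shortcut should let one bond run ahead, so both new bonds were expected at like, partly formed distances. The carbon-oxygen contact was expected to be slightly the shorter of the two. The forecaster argued that a doubly ring-fused product should add further to the cost of the climb.

How long are the two contacts at the saddle point? The optimised structure has lengths of 1.59 Å for C4-C5 and 2.14 Å for C2-O6 at the transition state. On the carbon-carbon contact, the forecast of 2.10 Å for C4-C5 came out 0.51 Å too long. The forecast of 2.00 Å for C2-O6 came out 0.14 Å too short, which counts as a hit.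

How far has each bond come? A word on definitions is needed here: bond orders are Wiberg bond orders in the IAO basis and charges are IAO charges, at B3LYP-D3(BJ)/def2-SVP. By that count C4-C5 has covered 77% of the way to its product bond order at the transition state, while C2-O6 has covered 53% of the way to its product bond order. In the calculation this is a late transition state, and the path runs in one stage.

How high, then, is the climb? The calculation finds a barrier of 99.9 kcal/mol in electronic energy above the minimum at the reactant end of the path at ωB97M-V/def2-TZVP//B3LYP-D3(BJ)/def2-SVP in the gas phase. For the height of the climb, the blind forecast of 55.0 kcal/mol for the barrier in electronic energy above the minimum at the reactant end of the path at ωB97M-V/def2-TZVP//B3LYP-D3(BJ)/def2-SVP in the gas phase came out 44.9 kcal/mol too low.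

Where does the bicyclic product lie? Between the two minima stands a reaction energy of 51.5 kcal/mol in electronic energy between the minima at the two ends of the path at ωB97M-V/def2-TZVP//B3LYP-D3(BJ)/def2-SVP in the gas phase.

Answer: a barrier of 99.9 kcal/mol in electronic energy above the minimum at the reactant end of the path at ωB97M-V/def2-TZVP//B3LYP-D3(BJ)/def2-SVP in the gas phase; a reaction energy of 51.5 kcal/mol in electronic energy between the minima at the two ends of the path at ωB97M-V/def2-TZVP//B3LYP-D3(BJ)/def2-SVP in the gas phase.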